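`[Pd+:3]([c:4]1c2n(c(cc(c2)C2CC2)C(F)(F)F)nc1C(=O)N1CCC2(CC(=O)NC2)CC1)(<-[P:6](C)(C)C)<-[OH:5][B-:2]([c:1]1ccc(cc1)F)(O)O`

Look at the aryl groups first: the fused heteroaryl group sits on Pd3 through C4, and the fluorophenyl group sits on B2 through C1. `[Pd+:3]([c:4]1c2n(c(cc(c2)C2CC2)C(F)(F)F)nc1C(=O)N1CCC2(CC(=O)NC2)CC1)(<-[P:6](C)(C)C)<-[OH:5][B-:2]([c:1]1ccc(cc1)F)(O)O>>[Pd:3](<-[P:6](C)(C)C)(<-[OH:5][B:2](O)O)([c:4]1c2n(c(C(F)(F)F)cc(C3CC3)c2)nc1C(N1CCC2(CNC(C2)=O)CC1)=O)[c:1]1ccc(F)cc1` The step is an aryl transfer from boron to palladium (a transmetalation). What else sits on the metal? P6 belongs to trimethylphosphine, and O5 links Pd3 to B2, where the remaining hydroxyl groups sit. Does C1 touch the metal yet? The drawing leaves it out, but C1 bridges B2 and Pd3 from the start. Pd3-C1 forms and C1-B2 breaks. Energies and coordinates stem from OrbMol v2, which is a neural network potential.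

The forecaster, who saw only the drawing, read the start as a cationic palladium centre and an anionic boron held in one internal ion pair, and reasoned that collapsing this charge separation in the gas phase should release much energy. It took the tetrahedral, electron-rich boron to have its aryl group activated, with a long, nucleophilic C1-B2 bond, and it judged the ring through O5 pre-organised, so that little reorganisation was needed. The main cost, it thought, lay in delivering C1 opposite a phosphine, a moderately strong donor, while boron flattened towards trigonal. The para-fluorine was taken to reduce the nucleophilicity of C1 a little, yet the cationic metal and the compact phosphine were expected to keep the barrier modest. For the finish it pictured a neutral palladium complex with both aryl groups side by side and boric acid weakly held through O5 opposite C4, and it judged that the strong palladium-carbon bond and the neutralised charges outweighed the lost C1-B2 bond and the weak oxygen donor, giving a clearly exothermic step. The saddle point it placed fairly early to central, with Pd3-C1 already only somewhat longer than the final bond and C1-B2 stretched part of the way.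

Now the calculation. Which atoms face each other across the metal? At the top C1 stands opposite P6, and O5 opposite C4. Pd3-C1 stands at 2.16 Å at the top, against 2.31 Å at the outset and 2.03 Å at the finish. C1-B2 is 1.66 Å at the outset and 1.98 Å at the top. On the forming bond at the transition state the forecaster offered 2.25 Å, which is 0.09 Å too long. The guess for the breaking bond at the transition state, 1.85 Å, ended up 0.13 Å too short. What happens around boron? B2-O5 goes from 1.61 Å at the outset to 1.50 Å at the top and to 1.41 Å at the finish. The sum of the three oxygen-boron-oxygen angles at B2 moves from 329° through 342° at the top to 360°. The angle C1-Pd3-O5 moves from 71° at the outset to 79° at the top and to 89° at the finish. The potential stands in for ωB97M-V in def2-TZVPD. And the other bonds to the metal? Pd3-C4 stays at 1.97 Å throughout. Pd3-P6 stands at 2.27 Å at the top, against 2.22 Å at the outset and 2.36 Å at the finish. Numbers mean gas-phase electronic energy, counted from the starting minimum, where nothing else is named.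

The path passes through a saddle point 7.3 kcal/mol above the start in electronic energy and has a barrier of 7.1 kcal/mol in free energy at 298 K, Grimme's treatment of low modes. The path was traced from a single starting conformer. The guess for the barrier in electronic energy, 9.0 kcal/mol, ended up 1.7 kcal/mol too high. The step ends 10.0 kcal/mol below its start in electronic energy. In free energy at 298 K the end lies at -11.1 kcal/mol against the start. The guess of -17.0 kcal/mol for the end minus the start in electronic energy came out 7.0 kcal/mol too low. The end then faces a barrier of 17.3 kcal/mol in electronic energy for the way back. Only this one step of the cycle was calculated.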